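The question is this: for the step `[CH:9]#[N+:4][CH2-:8].C/[CH:3]=[CH:6]\C(F)(F)F>>C[C@H:3]1[CH2:8][N:4]=[CH:9][C@H:6]1C(F)(F)F`, how high is the barrier and what does the transition state look like?

The forecaster's first thought on seeing the left-hand molecule was that it should be a strongly nucleophilic dipole, with the bulk of its occupied frontier density on the carbanion-like end C8; that choice of end was probably mistaken, since a simple nitrile ylide usually has its larger HOMO coefficient on the nitrile carbon, here C9. As drawn, from left to right, this step is a 1,3-dipolar cycloaddition of a nitrile ylide to an alkene. Partner A is `[CH:9]#[N+:4][CH2-:8]`, which bears N4, C8 and C9, and partner B is `C/[CH:3]=[CH:6]\C(F)(F)F`, which bears C3 and C6.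

Read off the drawing, partner A has a formal positive charge on N4 and a formal negative charge on C8, and C9 is tied to N4 by a triple bond. Partner B carries a methyl group on C3 and a trifluoromethyl group on C6, and C3 and C6 share a double bond. Two bonds form, C9-C6 and C8-C3. The product is a five-membered ring of C3, C8, N4, C9 and C6, with a double bond between N4 and C9. C6-C3 drops to a single bond.

The forecaster reasoned that the trifluoromethyl group should drain electron density from the double bond. It reasoned that this polarization should make C3 the electrophilic site and leave C6 the less electrophilic one. C9 was thought to be the less nucleophilic end of the dipole, following from the probably mistaken premise about C8. The forecaster expected C8 to reach C3 readily and C9 to approach C6 only loosely. It expected an uneven saddle point with C8-C3 considerably shorter than C9-C6.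

The forecaster reasoned that a very reactive dipole and an electron-poor alkene should give a small intrinsic barrier. It argued that the methyl group would add some cost and that counting from the complex of the two partners would add a little more. The overall barrier should still be low. A low barrier should go with a saddle point resembling the reactants. The forecaster expected both forming bonds to remain long and the transition state to be early.

Now to the calculation, where the path has a single stage. The optimised structure has C8-C3 at 2.47 Å at the transition state, and the forecast of 2.25 Å for C8-C3 proved 0.22 Å too short. The bond closing on the other side of the ring shows C9-C6 at 2.43 Å; the forecast of 2.55 Å for C9-C6 proved 0.12 Å too long, which counts as a hit. C9-C6 at the transition state, 2.43 Å, is shorter than C8-C3, 2.47 Å. For scale, the finished ring holds C9-C6 at 1.53 Å at the product end of the path and C8-C3 at 1.55 Å.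

By bond order is meant the Wiberg bond order in the IAO basis, at B3LYP-D3(BJ)/def2-SVP. On that measure the saddle point has a C9-C6 bond order of 0.22 at the transition state and a C8-C3 bond order of 0.24 for the forming bonds. The bonds already present in the partners come in with a C6-C3 bond order of 1.64 and an N4-C8 bond order of 1.45. C9-C6 stands at 22% of its change in bond order, and C8-C3 stands at 24% of its change in bond order. Along the path C8-C3 and C9-C6 change together. The two forming bonds have made 23% of their change in bond order on average at the transition state, and the blind forecast that the transition state would be early holds: the saddle point is early.

The next question concerns the frontier orbitals of the two partners. Here the gap from the HOMO of partner A to the LUMO of partner B at B3LYP-D3(BJ)/def2-SVP, 5.1 eV, is smaller than the gap from the HOMO of partner B to the LUMO of partner A at B3LYP-D3(BJ)/def2-SVP, 7.3 eV.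

Energy comes last. Energies are given in electronic energy at ωB97M-V/def2-TZVP//B3LYP-D3(BJ)/def2-SVP in the gas phase and a barrier is counted from the complex of the two partners, unless something else is named. Distorting the partners into their saddle-point shapes has a price, and the electronic distortion energy of partner A at B3LYP-D3(BJ)/def2-SVP in the gas phase, 10.4 kcal/mol, is larger than that of partner B, 4.9 kcal/mol. Against that price stands an electronic interaction energy of -13.4 kcal/mol between the two distorted partners at the transition state at B3LYP-D3(BJ)/def2-SVP in the gas phase. The step as a whole carries a reaction energy of -73.2 kcal/mol between the minima at the two ends of the path, in electronic energy at ωB97M-V/def2-TZVP//B3LYP-D3(BJ)/def2-SVP in the gas phase. The height of the saddle point comes out as an 8.9 kcal/mol barrier above the complex of the two partners, in electronic energy at ωB97M-V/def2-TZVP//B3LYP-D3(BJ)/def2-SVP in the gas phase. The blind forecast of 6.0 kcal/mol for the barrier in electronic energy above the complex of the two partners at ωB97M-V/def2-TZVP//B3LYP-D3(BJ)/def2-SVP in the gas phase proved 2.9 kcal/mol too low.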